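I look at the drawing first: `C1[CH:4]=[CH:7][CH:8]=[CH:9]1.O=C[C:6]#[C:2]c1ccccc1>>O=C[C:6]1=[C:2](c2ccccc2)[C@@H:9]2C[C@H:4]1[CH:7]=[CH:8]2`. C6 carries the aldehyde group. C2 carries the phenyl ring. These two carbons are the ends of the triple bond. On the other partner, `[CH:7]1=[CH:4]C[CH:9]=[CH:8]1`, C4 and C9 are the outer carbons of the two double bonds, and a methylene joins them in a five-membered ring. I commit to the bond changes now. Two bonds form: C4-C6 and C9-C2. C7-C8 rises to a double bond. C4-C7 drops to a single bond. C8-C9 drops to a single bond. C6-C2 is drawn triple on the left and double on the right. At the transition state the reacting atoms form a ring of six atoms.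

As drawn, from left to right, this step is a Diels-Alder reaction with an alkyne as the dienophile.

Turning an acyl group about its bond to the alkyne carbon can give more than one saddle point, and only one of them is given here, so its barrier is not shown to be the lowest; a check of eight reactions of amide, aldehyde, trifluoromethyl ketone and diester alkynes (b3lyp-d3bj with def2-svp, up to five starts each) found two to four, the two lowest about the same in height on six, close on two.

What should the height be, from the structures alone? The forecaster reasoned that the aldehyde group on C6 would pull electron density out of the triple bond. It expected that to make the alkyne a good match for the diene. The forecaster thought the phenyl group on C2 would raise the barrier slightly. It expected conjugation with the new double bond to make up part of that. The forecaster reasoned that a diene locked in its ring would pay little to reach the transition state. The forecaster reasoned that turning a triple bond and a diene into two double bonds and two new single bonds would run downhill. It thought the bridged product would give part of that back.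

I want numbers now. What follows is electronic energy at ωB97M-V/def2-TZVP on geometries from B3LYP-D3(BJ)/def2-SVP in the gas phase, with each barrier counted from the separated molecules, wherever nothing else is named. The bare electronic energy comes first. The step faces a 16.4 kcal/mol barrier in electronic energy above the separated molecules at ωB97M-V/def2-TZVP//B3LYP-D3(BJ)/def2-SVP in the gas phase. The blind forecast of 14.0 kcal/mol for the barrier in electronic energy above the separated molecules at ωB97M-V/def2-TZVP//B3LYP-D3(BJ)/def2-SVP in the gas phase turned out 2.4 kcal/mol too low.

Next I go through the kinds of energy, one at a time. Zero-point energy is the vibrational energy that a molecule keeps even in its lowest state. Counting it in, I get a 17.7 kcal/mol barrier in electronic energy with zero-point energy above the separated molecules at ωB97M-V/def2-TZVP//B3LYP-D3(BJ)/def2-SVP in the gas phase. Enthalpy is next, and it gives a 17.2 kcal/mol barrier in enthalpy above the separated molecules at ωB97M-V/def2-TZVP//B3LYP-D3(BJ)/def2-SVP in the gas phase. I turn to free energy. Here the step faces a 30.1 kcal/mol barrier in free energy (harmonic, 1 atm) above the separated molecules at ωB97M-V/def2-TZVP//B3LYP-D3(BJ)/def2-SVP in the gas phase. The low modes come next. Their treatment leaves a 30.8 kcal/mol barrier in free energy (low modes after Grimme, 1 atm) above the separated molecules at ωB97M-V/def2-TZVP//B3LYP-D3(BJ)/def2-SVP in the gas phase. The standard state is the last thing I switch. With the harmonic modes I land on a 28.2 kcal/mol barrier in free energy (harmonic, 1 M) above the separated molecules at ωB97M-V/def2-TZVP//B3LYP-D3(BJ)/def2-SVP in the gas phase. With the treated low modes I land on a 28.9 kcal/mol barrier in free energy (low modes after Grimme, 1 M) above the separated molecules at ωB97M-V/def2-TZVP//B3LYP-D3(BJ)/def2-SVP in the gas phase.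

Now I ask where the count starts. Up to here it has started from the separated molecules. The two partners also form a complex, a minimum of its own at the reactant end of the path. From there the electronic count gives a 21.3 kcal/mol barrier in electronic energy above the complex of the two partners at ωB97M-V/def2-TZVP//B3LYP-D3(BJ)/def2-SVP in the gas phase. Enthalpy from that complex gives a 20.8 kcal/mol barrier in enthalpy above the complex of the two partners at ωB97M-V/def2-TZVP//B3LYP-D3(BJ)/def2-SVP in the gas phase. Free energy from that complex gives a 24.7 kcal/mol barrier in free energy (harmonic, 1 atm) above the complex of the two partners at ωB97M-V/def2-TZVP//B3LYP-D3(BJ)/def2-SVP in the gas phase.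

Where the step leads is my last question. The step has a reaction energy of -35.7 kcal/mol in electronic energy between the minima at the two ends of the path at ωB97M-V/def2-TZVP//B3LYP-D3(BJ)/def2-SVP in the gas phase. The path also shows a reaction energy of -33.7 kcal/mol in electronic energy between the minima at the two ends of the path at B3LYP-D3(BJ)/def2-SVP in the gas phase. The two sides have a reaction energy of -40.6 kcal/mol in electronic energy between the separate, relaxed molecules of the two sides at ωB97M-V/def2-TZVP//B3LYP-D3(BJ)/def2-SVP in the gas phase. The blind forecast of -38.0 kcal/mol for the reaction energy in electronic energy between the separate, relaxed molecules of the two sides at ωB97M-V/def2-TZVP//B3LYP-D3(BJ)/def2-SVP in the gas phase turned out 2.6 kcal/mol too high.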